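`C[C:3](C)=[CH:6][CH2:9][O:4][S@:5](=O)C#N`

Bonds to make and break: C3-S5 forms and C9-O4 breaks, read off this drawing: `C[C:3](C)=[CH:6][CH2:9][O:4][S@:5](=O)C#N>>C[C:3](C)([CH:6]=[CH2:9])[S@@:5](=O)(C#N)=[O:4]`. As drawn, from left to right, this step is a [2,3] rearrangement of an allyl sulfinate to an allyl sulfone.

Notes on the reactant, an open chain. C3 carries two methyl groups and is doubly bonded to C6, which has one hydrogen. C6 is bonded to the methylene carbon C9, and C9 holds O4. O4 links the chain to S5, whose other two neighbours are a doubly bonded oxygen and a cyano group, giving S5 three neighbours in all. On the product side, the new C3-S5 bond joins sulfur to the carbon with the two methyl groups, and C3 has no hydrogen. C3-C6 drops to a single bond. C6-C9 rises to a double bond, with C9 now a methylene end. O4-S5 rises to a double bond. S5 in the sulfone has four neighbours: C3, the cyano carbon and two doubly bonded oxygens. At the saddle point, the reacting atoms C3, C6, C9, O4 and S5 form a ring of five atoms.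

Each barrier stands above the reactant at its lowest located minimum; every structure stays as optimised in the gas phase; a solvent model changes the energy alone; the level is B3LYP-D3(BJ)/def2-SVP throughout, and the kind of energy is electronic. From the gas phase to a conductor-like polarizable continuum model of toluene this step's barrier goes from 34.8 kcal/mol to 31.0 kcal/mol: a change of -3.8 kcal/mol. Taking the 96 counted steps of the class together, eight of ten shifts lie from -2.4 kcal/mol to -1.4 kcal/mol, around a median of -1.7 kcal/mol; this step, itself counted, lies below that span. When a further step of the class is taken up, take 1.7 kcal/mol off the value in the gas phase, and the result estimates that step's barrier in the conductor-like model of toluene; the margin on that is 0.7 kcal/mol (so far does the span reach from its median); what the margin covers is the shift's spread among the counted steps, not a model's error. Worked through for this step, 34.8 kcal/mol less 1.7 kcal/mol equals 33.1 kcal/mol, beside 31.0 kcal/mol computed in the conductor-like model of toluene, a distance of 2.1 kcal/mol, outside the margin; had nothing been taken off, 3.8 kcal/mol would lie between the two.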